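I start with the drawing: `O=[C:3]=[CH2:2].FC=[C:6]=[O:1]>>O=[C:3]1[CH2:2]/[C:6](=C/F)[O:1]1`. On the left stand two small molecules, `[CH2:2]=[C:3]=O` and `[O:1]=[C:6]=CF`. In the first, C2 is a methylene end with two hydrogens, and it is doubly bonded to C3. C3 also carries an oxygen of its own, doubly bonded. That oxygen has no number. In the second molecule, C6 sits in the middle. It is doubly bonded to O1 on one side. On the other side it is doubly bonded to a carbon that bears one fluorine and one hydrogen. So the fluorine stands on the neighbour of C6, and not on C6 itself.

Now the right side, `O=[C:3]1[CH2:2]/[C:6](=C/F)[O:1]1`. The drawn product has a four-membered ring. Going round it, I meet C3, C2, C6 and O1. C3 keeps its unnumbered oxygen as a carbonyl outside the ring. C6 keeps its double bond to the fluorinated carbon, also outside the ring. I list the changes. C2-C6 forms. C3-O1 forms. C2-C3 drops to a single bond. C6-O1 drops to a single bond.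

The step drawn here, read from left to right, is a [2+2] cycloaddition of two ketenes to a 4-alkylidene beta-lactone (the diketene type).

So what should happen, judging from the structures alone? The forecaster reasoned that C2 would be the nucleophilic end of its ketene and that C6 would be the electrophilic centre of the other. It expected attack of C2 on C6 to come first. The forecaster thought that the fluorine would make C6 a better electrophile and would lower the barrier somewhat against the parent dimerization. The forecaster reasoned that C3-O1 would close afterward. By then O1 should carry enolate-like negative charge and C3 should be more cationic. The forecaster concluded that two such unequal bond formations would give one transition state with two distinct stages along the path. The transition state was expected near the middle of the overall change. The forecaster assumed that uncatalysed cycloadditions of ketenes would be sluggish, and it guessed a barrier from there.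

Now I walk the path. Barriers are counted from the complex of the two partners; unless something else is named they are given in electronic energy, in the gas phase, at B3LYP-D3(BJ)/def2-SVP. The charges are IAO charges and the bond orders are of Wiberg's kind, in the IAO basis.

Two distances tell me where the atoms stand: C2-C6 and C3-O1. I take a point near the start of the stretch. At 2% of the stretch of the path in which the bonds change the electronic energy at B3LYP-D3(BJ)/def2-SVP in the gas phase is 4.0 kcal/mol above the complex of the two partners, with C2-C6 at 2.47 Å (bond order 0.11), C3-O1 at 3.06 Å (0.02).

Next I go to the top of the climb. Where does the transition state lie? The transition state lies at 51% of the stretch of the path in which the bonds change. The blind forecast that the transition state would be central holds: judged by how far the bond changes have come, the transition state is central.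

How high is that top? The climb comes out as a barrier of 13.8 kcal/mol in electronic energy above the complex of the two partners at B3LYP-D3(BJ)/def2-SVP in the gas phase. Beside it stands a barrier of 14.5 kcal/mol in electronic energy above the complex of the two partners at ωB97M-V/def2-TZVP//B3LYP-D3(BJ)/def2-SVP in the gas phase. The blind forecast of 25.0 kcal/mol for the barrier in electronic energy above the complex of the two partners at B3LYP-D3(BJ)/def2-SVP in the gas phase came out 11.2 kcal/mol too high.

Now I set the two new bonds against each other. At the transition state, C3-O1 is less advanced than C2-C6. I want each one's midpoint on the stretch. C2-C6 reaches half of its change at 29% of the stretch of the path in which the bonds change. C3-O1 reaches half of its change at 74% of that stretch. On the sequence, the blind forecast that C2-C6 would change before C3-O1 along the path holds: along the path C3-O1 lags behind C2-C6. The forecast that the path would run in two stages does not hold: along the path the bonds change in one stage.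

I return to the top of the climb and look at the same two distances. At 51% of the stretch of the path in which the bonds change the electronic energy at B3LYP-D3(BJ)/def2-SVP in the gas phase is 13.8 kcal/mol above the complex of the two partners, with C2-C6 at 1.60 Å (bond order 0.78), C3-O1 at 2.43 Å (0.17). At 51% of that stretch the path is not yet at its end: the energy there lies 48.8 kcal/mol above the minimum at the product end of the path. The calculation gives a reaction energy of -35.0 kcal/mol in electronic energy between the minima at the two ends of the path at B3LYP-D3(BJ)/def2-SVP in the gas phase.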